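Start with the ring where the bonds change, in `Cl[c:3]1o[cH:2][cH:7][cH:9]1.COC(=O)OC[CH:1]=[O:4]>>COC(=O)OC[C@@H:1]1[C@@H:2]2O[C@@:3](Cl)([CH:9]=[CH:7]2)[O:4]1`: at the saddle point of this exo path, the reacting atoms C1, C2, C7, C9, C3 and O4 form a ring of six atoms. Read the partners off the drawing. The five-membered ring carries chlorine on C3, and its oxygen links C3 to C2. The other partner is an aldehyde, with C1 doubly bonded to O4 and a methylene group on C1 leading to the carbonate end. Two bonds form, C2-C1 and C3-O4, and these close the new ring. C2-C7, C9-C3 and C1-O4 each drop to a single bond, and C7-C9 rises to a double bond. The step drawn here, read from left to right, is a hetero-Diels-Alder reaction of a diene with a heterodienophile.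

The saddle point and the minima on both sides were optimised at B3LYP-D3(BJ)/def2-SVP, and every other level here is a single point on those geometries. How high is the barrier at each level? Where does the product land relative to the reactants? How far does each single-point barrier stand from the value at the geometry's own level?

The setting, unless another is named: electronic energy, B3LYP-D3(BJ)/def2-SVP, the gas phase, with a barrier measured from the separated molecules. The saddle point of this step has a 19.4 kcal/mol barrier in electronic energy above the separated molecules at B3LYP-D3(BJ)/def2-SVP in the gas phase. Changing the functional on the same basis set gives a 15.9 kcal/mol barrier in electronic energy above the separated molecules at PBE0-D3(BJ)/def2-SVP//B3LYP-D3(BJ)/def2-SVP in the gas phase. Changing the basis set on top of that gives an 18.3 kcal/mol barrier in electronic energy above the separated molecules at PBE0-D3(BJ)/def2-TZVP//B3LYP-D3(BJ)/def2-SVP in the gas phase.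

Now the product end of the step, taken in the same order. The optimised structures have a reaction energy that comes to 0.8 kcal/mol in electronic energy between the separate, relaxed molecules of the two sides at B3LYP-D3(BJ)/def2-SVP in the gas phase. The next single point gives a reaction energy that comes to -6.6 kcal/mol in electronic energy between the separate, relaxed molecules of the two sides at PBE0-D3(BJ)/def2-SVP//B3LYP-D3(BJ)/def2-SVP in the gas phase. The last one gives a reaction energy that comes to -2.7 kcal/mol in electronic energy between the separate, relaxed molecules of the two sides at PBE0-D3(BJ)/def2-TZVP//B3LYP-D3(BJ)/def2-SVP in the gas phase.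

Back to the saddle point for the shifts, again one level at a time. Set against B3LYP-D3(BJ)/def2-SVP, PBE0-D3(BJ)/def2-SVP//B3LYP-D3(BJ)/def2-SVP lowers the barrier, counted from the separated molecules, by 3.5 kcal/mol; both barriers are in electronic energy in the gas phase. And for the last of the three, set against B3LYP-D3(BJ)/def2-SVP, PBE0-D3(BJ)/def2-TZVP//B3LYP-D3(BJ)/def2-SVP lowers the barrier, counted from the separated molecules, by 1.1 kcal/mol; both barriers are in electronic energy in the gas phase.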